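Look at what the forecaster had in front of it: the two structures, the bonds that change, the level, the medium and the questions asked. No energy, length or bond order from the calculation reached it. You start from the same place, so here is the step as drawn: `CCC(=O)/[CH:3]=[CH:9]\[CH2:6][O:2][C:1]#[N:7]>>CCC(=O)[C@H:3]([CH:9]=[CH2:6])[N:7]=[C:1]=[O:2]`.

The step drawn here, read from left to right, is a [3,3]-sigmatropic rearrangement of an allylic cyanate or thiocyanate to an isocyanate or isothiocyanate.

What can you read off the drawing? On the left, C3 carries the ketone group and is double-bonded to C9. C9 is joined to the methylene carbon C6, C6 to O2, O2 to C1, and C1 is triple-bonded to N7. On the right, C3 carries the ketone group, a hydrogen and N7, and the chain ends in a double bond between C9 and C6. So N7-C3 forms and O2-C6 breaks. The drawing shows further changes. C6-C9 rises to a double bond, and C9-C3 drops to a single bond. C1-O2 rises to a double bond, and N7-C1 drops to a double bond. Walk along C3, C9, C6, O2, C1 and N7: the reacting atoms form a ring of six atoms at the transition state. That transition state is s-cis, with the oxygen of the ketone group on the same side of its bond to C3 as the double bond C9-C3.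

So what would you expect from this alone? Here is how the forecaster argued. The forecaster reasoned that the isocyanate product would be considerably more stable than the cyanate. It reasoned that the carbon-oxygen bond to the allylic carbon would be weak and polarized, and it thought both features would make the shift easy. The forecaster judged that the ketone group on C3 would work both ways on the barrier, and it expected a small net effect. The forecaster inferred a value for the barrier of the s-cis arrangement from these arguments. The forecaster reasoned that the strong exothermic drive would pull the transition state toward the reactant side. The forecaster expected O2-C6 to be stretched moderately and N7-C3 to be the longer contact. It thought the stretch of the breaking bond would count against calling the saddle point early. The forecaster concluded that the transition state would be central.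

Now open the calculation. What lies between the two ends of the path? The optimised saddle point has a single imaginary frequency of 300i cm-1. The path has a single stage.

Next, the energies. Unless the sentence names something else, read every energy as electronic energy with zero-point energy at ωB97M-V/def2-TZVP on geometries from B3LYP-D3(BJ)/def2-SVP in the gas phase and every barrier as measured from the minimum at the reactant end of the path.

Does the surrounding medium move the barrier? At B3LYP-D3(BJ)/def2-SVP, in electronic energy, the SMD (solvation model based on density) continuum model of acetonitrile in place of the gas phase moves the barrier, counted from the reactant at its lowest located minimum, by 0.3 kcal/mol: the two values count as about the same. At B3LYP-D3(BJ)/def2-SVP, in electronic energy, the SMD (solvation model based on density) continuum model of toluene in place of the gas phase moves the barrier, counted from the reactant at its lowest located minimum, by 0.1 kcal/mol: the two values count as about the same.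

And how high is the climb in the gas phase? One set of structures, the saddle point and the minima on both sides as optimised at B3LYP-D3(BJ)/def2-SVP, gives a barrier in electronic energy with zero-point energy above the minimum at the reactant end of the path in the gas phase of 13.0 kcal/mol at B3LYP-D3(BJ)/def2-SVP, 12.0 kcal/mol at B3LYP-D3(BJ)/6-31G(d), 20.7 kcal/mol at M06-2X/6-311+G(d,p), 16.2 kcal/mol at PBE0-D3(BJ)/def2-SVP and 17.9 kcal/mol at ωB97M-V/def2-TZVP. The blind forecast of 26.0 kcal/mol for the barrier in electronic energy with zero-point energy above the minimum at the reactant end of the path at ωB97M-V/def2-TZVP//B3LYP-D3(BJ)/def2-SVP in the gas phase proved 8.1 kcal/mol too high.

What about the two ends of the path? For the whole step the calculation gives a -27.3 kcal/mol reaction energy between the minima at the two ends of the path, in electronic energy with zero-point energy at ωB97M-V/def2-TZVP//B3LYP-D3(BJ)/def2-SVP in the gas phase.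

Turn to the geometry, starting with the new bond. In the computed structures you find N7-C3 measuring 2.41 Å at the transition state, against N7-C3 measuring 1.42 Å at the product end of the path. The blind forecast of 2.25 Å for N7-C3 at the transition state proved 0.16 Å too short.

And the bond that breaks? Here you read O2-C6 measuring 1.48 Å at the reactant end of the path, then O2-C6 measuring 2.04 Å at the transition state. The forecast of 1.98 Å for O2-C6 proved 0.06 Å too short, which counts as a hit.

Lengths are one measure, and bond orders are another. Charges are IAO charges and bond orders are Wiberg bond orders in the IAO basis, at B3LYP-D3(BJ)/def2-SVP. The saddle point carries N7-C3 with a bond order of 0.18 at the transition state and O2-C6 with a bond order of 0.34. Across the allyl carbons you read C6-C9 with a bond order of 1.39 and C9-C3 with a bond order of 1.54. In the cyanate unit, C1-O2 with a bond order of 1.55 stands beside N7-C1 with a bond order of 2.34.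

What does the motion over the saddle point look like? Of the stretching of the two forming and breaking bonds in the imaginary mode, N7-C3 makes up 41%, and of the stretching of the two forming and breaking bonds in the imaginary mode, O2-C6 makes up 59%.

Which bond moves sooner? Along the path O2-C6 changes before N7-C3.

Where, then, does the saddle point stand on the way from reactant to product? N7-C3 has covered 17% of the way to its product bond order at the transition state, and O2-C6 has covered 59% of the way to its product bond order. On average the two forming and breaking bonds stand at 38% of their change in bond order. The blind forecast that the transition state would be central does not hold: the saddle point is early.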